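Start with the two molecules as drawn. In `CCC[C:8]#[N+:6][S-:4]` a propyl group sits on C8, C8 is joined to N6, and N6 carries S4 at the end of the chain. There is a positive formal charge on N6 and a negative one on S4. In `c1cc([C:5]#[CH:1])co1` the triple bond runs between C5 and C1. C5 bears the furyl ring, and C1 bears a hydrogen.

Which way can the alkyne turn? Two bonds form on either path, and the pair differs. On the substituted carbon at sulfur path, C8-C1 and S4-C5 form: `CCC[C:8]#[N+:6][S-:4].c1cc([C:5]#[CH:1])co1>>CCC[c:8]1[n:6][s:4][c:5](-c2ccoc2)[cH:1]1`. On the substituted carbon at carbon path, C8-C5 and S4-C1 form: `CCC[C:8]#[N+:6][S-:4].c1cc([C:5]#[CH:1])co1>>CCC[c:8]1[n:6][s:4][cH:1][c:5]1-c1ccoc1`. Both paths close a ring through C8, N6 and S4, and they place the furyl ring at different ring carbons.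

What might tell the two orientations apart? The forecaster reasoned that a short carbon-carbon bond at C8 would force the furyl ring against the propyl chain. It thought that sulfur would make a long, soft bond, and that a substituent on the carbon joining sulfur would move aside cheaply. It argued that the furyl ring would polarise the alkyne and leave C1 nucleophilic and C5 electrophilic. It reasoned that C8 would be the electrophilic end and S4 the nucleophilic end, so that pairing C1 with C8 and C5 with S4 would suit the electronics. The forecaster expected that the substituted carbon at sulfur path would have the lower barrier.

Barriers are counted from the separated molecules; unless something else is named they are given in electronic energy, in the gas phase, at ωB97M-V/def2-TZVP//B3LYP-D3(BJ)/def2-SVP. Turning to the two barriers, the blind forecast that the substituted carbon at sulfur path would have the lower barrier does not hold: the barrier in electronic energy above the separated molecules at ωB97M-V/def2-TZVP//B3LYP-D3(BJ)/def2-SVP in the gas phase on the substituted carbon at carbon path, 11.0 kcal/mol, and that on the substituted carbon at sulfur path, 12.0 kcal/mol, are about the same.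

How wide is the gap between them? Set side by side, the barrier in electronic energy above the separated molecules at ωB97M-V/def2-TZVP//B3LYP-D3(BJ)/def2-SVP in the gas phase of the substituted carbon at sulfur path and that of the substituted carbon at carbon path lie 1.0 kcal/mol apart, which counts as about the same. The substituted carbon at carbon path and the substituted carbon at sulfur path lie too close to name a winner.

What do the two saddle points look like? For the bonding and the charges there, bond orders are Wiberg bond orders in the IAO basis and charges are IAO charges, at B3LYP-D3(BJ)/def2-SVP. As for the position along each path, the transition state is early in both paths. The two paths are about the same in the mean share of their change in bond order that the two forming bonds have made, the charge on C8 and the synchronicity, all at the transition state.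

Where, then, do the two saddle points part? The answer lies in the charges on the atoms that meet. At the sulfur end, the charge on S4 at the transition state of the substituted carbon at carbon path, 0.04 e, is more positive than that at the transition state of the substituted carbon at sulfur path, -0.02 e. Of the two alkyne carbons, the calculation has C5 with a charge of -0.09 e at the transition state of the substituted carbon at carbon path and C1 with a charge of -0.20 e. The other orientation shows C1 with a charge of -0.26 e at the transition state of the substituted carbon at sulfur path and C5 with a charge of -0.01 e.

What lies at the product end of each path? Each product carries the propyl group and the furyl ring on the new ring. The reaction energy in electronic energy between the separate, relaxed molecules of the two sides at ωB97M-V/def2-TZVP//B3LYP-D3(BJ)/def2-SVP in the gas phase on the substituted carbon at carbon path, -83.9 kcal/mol, and that on the substituted carbon at sulfur path, -84.5 kcal/mol, are about the same.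

One comparison remains, taken from the method behind the geometries: the barrier in electronic energy above the separated molecules at B3LYP-D3(BJ)/def2-SVP in the gas phase on the substituted carbon at carbon path, 7.0 kcal/mol, and that on the substituted carbon at sulfur path, 6.8 kcal/mol, are about the same.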